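`CC(=O)[C:3](C)(C)[N:7](O)[N:8]=O`

Student: If a paper quotes a barrier for this shift of a carbon from one nitrogen to the next, how far does that figure depend on the level it was obtained at?

Tutor: Start with the bonds. C3-N7 breaks and C3-N8 forms, and those two are the whole list of bonds that break or form. Look at the reactant, `CC(=O)[C:3](C)(C)[N:7](O)[N:8]=O`. C3 is a carbon that carries two methyl groups and an acetyl group, and its fourth bond goes to N7. N7 also holds a hydroxyl group and is joined to N8, which bears a doubly bonded oxygen. In the product, `CC(=O)[C:3](C)(C)/[N+:8]([O-])=[N:7]/O`, the same carbon with the same three groups is attached to N8. N8 is now drawn with a positive formal charge, its oxygen with a negative one, and the double bond stands between N8 and N7, while N7 keeps its hydroxyl group. The carbon has therefore moved across to the neighbouring nitrogen, and the nitrogen-nitrogen link is present on both sides of the arrow.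

That leaves two things open. How high is the saddle point for such a move? And where does the product minimum lie relative to the reactant minimum?

Before any energy, the convention: what follows is electronic energy at B3LYP-D3(BJ)/def2-SVP in the gas phase wherever nothing else is named, with each barrier counted from the minimum at the reactant end of the path. The geometries come from that level as well, the saddle point's and those of the two minima beside it, and every other level you will meet below is a single point on those structures.

For the climb out of the reactant minimum the optimised structures yield a 43.7 kcal/mol barrier in electronic energy above the minimum at the reactant end of the path at B3LYP-D3(BJ)/def2-SVP in the gas phase. For the second question the same calculation finds a 0.1 kcal/mol reaction energy in electronic energy between the minima at the two ends of the path at B3LYP-D3(BJ)/def2-SVP in the gas phase.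

Now to your question, one level after another. Take away the dispersion term and keep the basis set, and the result is a 44.5 kcal/mol barrier in electronic energy above the minimum at the reactant end of the path at B3LYP/def2-SVP//B3LYP-D3(BJ)/def2-SVP in the gas phase. As for the difference, set against B3LYP-D3(BJ)/def2-SVP, B3LYP/def2-SVP//B3LYP-D3(BJ)/def2-SVP moves the barrier, counted from the minimum at the reactant end of the path, by 0.9 kcal/mol, which counts as about the same, both in electronic energy in the gas phase. The two ends of the path are separated here by a -0.1 kcal/mol reaction energy in electronic energy between the minima at the two ends of the path at B3LYP/def2-SVP//B3LYP-D3(BJ)/def2-SVP in the gas phase.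

Next come the two levels with the triple-zeta basis set. One of them returns a 48.1 kcal/mol barrier in electronic energy above the minimum at the reactant end of the path at M06-2X/def2-TZVP//B3LYP-D3(BJ)/def2-SVP in the gas phase. Set against B3LYP-D3(BJ)/def2-SVP, M06-2X/def2-TZVP//B3LYP-D3(BJ)/def2-SVP raises the barrier, counted from the minimum at the reactant end of the path, by 4.4 kcal/mol, both in electronic energy in the gas phase. Its value for the step as a whole is a -0.2 kcal/mol reaction energy in electronic energy between the minima at the two ends of the path at M06-2X/def2-TZVP//B3LYP-D3(BJ)/def2-SVP in the gas phase.

The remaining level puts the saddle point at a 46.8 kcal/mol barrier in electronic energy above the minimum at the reactant end of the path at ωB97M-V/def2-TZVP//B3LYP-D3(BJ)/def2-SVP in the gas phase. Between the minima it has a -0.1 kcal/mol reaction energy in electronic energy between the minima at the two ends of the path at ωB97M-V/def2-TZVP//B3LYP-D3(BJ)/def2-SVP in the gas phase. Set against B3LYP-D3(BJ)/def2-SVP, ωB97M-V/def2-TZVP//B3LYP-D3(BJ)/def2-SVP raises the barrier, counted from the minimum at the reactant end of the path, by 3.1 kcal/mol, both in electronic energy in the gas phase.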